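`c1ccc([C:2]#[N+:9][N-:7][C:6](c2ccoc2)=[CH2:4])cc1`

A phenyl ring sits on C2 and a furan ring sits on C6 in the step `c1ccc([C:2]#[N+:9][N-:7][C:6](c2ccoc2)=[CH2:4])cc1>>c1ccc([C:2]2=[N:9][N:7]=[C:6](c3ccoc3)[CH2:4]2)cc1`. As drawn, from left to right, this step is a 1,5-electrocyclisation of an N-vinyl nitrile imine.

The reactant is one open chain of five atoms, running C2, N9, N7, C6, C4, with a ring hanging from each of two of its carbons. C2 stands at one end of that chain. It carries the phenyl ring, has no hydrogen, and is drawn with a triple bond to N9. N9 bears the formal plus charge and has a single bond to N7. N7 bears the formal minus charge and has a single bond to C6. C6 carries the furan ring, linked through the beta carbon of the furan, and has a double bond to C4. C4 stands at the other end of the chain: it is a methylene end with two hydrogens and nothing else on it. Neither ring carries a further substituent.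

The step joins the two ends of the chain. C2-C4 forms, and it is the one new bond. N7-C6 rises to a double bond. C6-C4 drops to a single bond. C2-N9, triple in the reactant, is drawn double in the product. No hydrogen changes its place.

The product is a five-membered ring of three carbons and two nitrogens, with no formal charges left. C2 and C6 keep their phenyl and furan rings, and C4 is now a ring methylene joined to both of them.

Barriers from the reactant at its lowest located minimum, in electronic energy, in the gas phase, on geometries optimised at B3LYP-D3(BJ)/def2-SVP. Between B3LYP-D3(BJ)/def2-SVP and B3LYP-D3(BJ)/def2-TZVP this step's barrier moves by -1.0 kcal/mol: from 16.5 kcal/mol to 15.5 kcal/mol. Eight of ten of the 100 steps of its class computed alike show a move between -1.5 kcal/mol and -0.8 kcal/mol, with a median of -1.2 kcal/mol: this step lies inside that span. For a next step of this class computed alike: add the class's median to the barrier at B3LYP-D3(BJ)/def2-SVP and allow for 0.4 kcal/mol: in eight of ten or more of these steps the sum lay that near the barrier at B3LYP-D3(BJ)/def2-TZVP. On this step itself 16.5 kcal/mol with the median added gives 15.3 kcal/mol, 0.2 kcal/mol from the 15.5 kcal/mol at B3LYP-D3(BJ)/def2-TZVP: within that allowance; taken as it is, the barrier at B3LYP-D3(BJ)/def2-SVP misses that at B3LYP-D3(BJ)/def2-TZVP by 1.0 kcal/mol; this step is one of the 100 steps counted.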